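Question: for the oxygen transfer `CC/[CH:4]=[CH:7]/C=O.FC(F)(F)[C:3](=[O:2])[O:5][OH:10]>>CC[C@H:4]1[C@H:7](C=O)[O:10]1.FC(F)(F)[C:3]([OH:2])=[O:5]`, how high is the barrier at each level applied to the same optimised structures?

Answer. Start with the groups around the reacting atoms. In the enal `CC/[CH:4]=[CH:7]/C=O`, C4 and C7 are the two carbons of the double bond; C4 bears an ethyl group and C7 bears the aldehyde group. In the peracid `FC(F)(F)[C:3](=[O:2])[O:5][OH:10]`, the carbonyl carbon C3 carries the trifluoromethyl group, the carbonyl oxygen O2 and the peroxide oxygen O5; O5 is bonded to the outer oxygen O10, which holds H10.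

The products tell which bonds must change. O10 ends up in a three-membered ring with the two former alkene carbons, giving `CC[C@H:4]1[C@H:7](C=O)[O:10]1`. C4-O10 forms and C7-O10 forms, while C4-C7 drops to a single bond. The peroxide bond O10-O5 breaks. The hydrogen changes its oxygen: O10-H10 breaks and H10-O2 forms. In the acid `FC(F)(F)[C:3]([OH:2])=[O:5]` the two oxygens have swapped roles: O5-C3 rises to a double bond and C3-O2 drops to a single bond. At the located saddle point, the aldehyde carbonyl group is s-trans to the reacting C4-C7 double bond.

The saddle point and the minima on both sides were optimised at B3LYP-D3(BJ)/def2-SVP in the gas phase; each further level is a single point on those structures. What barrier does the geometry's own level give? What does each of the other levels give for the barrier and for the reaction energy? By how much does each differ from the geometry's own level?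

As a convention, energies are given in electronic energy at B3LYP-D3(BJ)/def2-SVP in the gas phase, unless something else is named, and a barrier is counted from the separated molecules. The optimisation level yields a 9.0 kcal/mol barrier in electronic energy above the separated molecules at B3LYP-D3(BJ)/def2-SVP in the gas phase. With the other basis set for this functional, the climb comes out as a 7.2 kcal/mol barrier in electronic energy above the separated molecules at B3LYP-D3(BJ)/6-31G(d)//B3LYP-D3(BJ)/def2-SVP in the gas phase. Next in the series stands a 21.9 kcal/mol barrier in electronic energy above the separated molecules at M06-2X/6-31G(d)//B3LYP-D3(BJ)/def2-SVP in the gas phase. Then come a 12.8 kcal/mol barrier in electronic energy above the separated molecules at PBE0-D3(BJ)/def2-SVP//B3LYP-D3(BJ)/def2-SVP in the gas phase and a 14.7 kcal/mol barrier in electronic energy above the separated molecules at PBE0-D3(BJ)/def2-TZVP//B3LYP-D3(BJ)/def2-SVP in the gas phase. The remaining single point has a 20.6 kcal/mol barrier in electronic energy above the separated molecules at ωB97X-D/def2-TZVP//B3LYP-D3(BJ)/def2-SVP in the gas phase.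

Now the reaction energies, in the same order. The geometry's own level has a reaction energy of -48.0 kcal/mol in electronic energy between the separate, relaxed molecules of the two sides at B3LYP-D3(BJ)/def2-SVP in the gas phase. Its partner has a reaction energy of -46.1 kcal/mol in electronic energy between the separate, relaxed molecules of the two sides at B3LYP-D3(BJ)/6-31G(d)//B3LYP-D3(BJ)/def2-SVP in the gas phase. Then comes a reaction energy of -54.6 kcal/mol in electronic energy between the separate, relaxed molecules of the two sides at M06-2X/6-31G(d)//B3LYP-D3(BJ)/def2-SVP in the gas phase. The next two are a reaction energy of -53.4 kcal/mol in electronic energy between the separate, relaxed molecules of the two sides at PBE0-D3(BJ)/def2-SVP//B3LYP-D3(BJ)/def2-SVP in the gas phase and a reaction energy of -50.6 kcal/mol in electronic energy between the separate, relaxed molecules of the two sides at PBE0-D3(BJ)/def2-TZVP//B3LYP-D3(BJ)/def2-SVP in the gas phase. The series closes with a reaction energy of -51.2 kcal/mol in electronic energy between the separate, relaxed molecules of the two sides at ωB97X-D/def2-TZVP//B3LYP-D3(BJ)/def2-SVP in the gas phase.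

Finally the shifts of the barrier. In electronic energy in the gas phase, the change from B3LYP-D3(BJ)/def2-SVP to B3LYP-D3(BJ)/6-31G(d)//B3LYP-D3(BJ)/def2-SVP lowers the barrier, counted from the separated molecules, by 1.8 kcal/mol. In electronic energy in the gas phase, the change from B3LYP-D3(BJ)/def2-SVP to M06-2X/6-31G(d)//B3LYP-D3(BJ)/def2-SVP raises the barrier, counted from the separated molecules, by 12.8 kcal/mol. In electronic energy in the gas phase, the change from B3LYP-D3(BJ)/def2-SVP to PBE0-D3(BJ)/def2-SVP//B3LYP-D3(BJ)/def2-SVP raises the barrier, counted from the separated molecules, by 3.8 kcal/mol. In electronic energy in the gas phase, the change from B3LYP-D3(BJ)/def2-SVP to PBE0-D3(BJ)/def2-TZVP//B3LYP-D3(BJ)/def2-SVP raises the barrier, counted from the separated molecules, by 5.6 kcal/mol. In electronic energy in the gas phase, the change from B3LYP-D3(BJ)/def2-SVP to ωB97X-D/def2-TZVP//B3LYP-D3(BJ)/def2-SVP raises the barrier, counted from the separated molecules, by 11.5 kcal/mol.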